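`N=[C:8]1[CH2:6][C:5](=O)[CH2:9]1`

You have four bonds to deal with in this reaction: C6-C8 and C9-C5 have to be broken, and C6-C5 and C9-C8 have to become double bonds: `N=[C:8]1[CH2:6][C:5](=O)[CH2:9]1>>O=[C:5]=[CH2:6].N=[C:8]=[CH2:9]`. Two carbon-carbon bonds break and two carbon-carbon single bonds become double bonds: this pattern the step shares with the other members of its class, steps that start from one molecule, all from two public data sets, all recomputed alike. The sorting looks at the changing bonds and at which of them share an atom, at nothing beyond in the molecule; the members hold up to 10 non-hydrogen atoms. What is the starting molecule? It is a four-membered ring of carbons, C5, C6, C8 and C9, with two groups on it. C5 is a ring ketone carbon and bears the carbonyl oxygen. C8 stands across the ring from C5 and bears an imine nitrogen, which carries one hydrogen. What lies between these two carbons? C6 and C9 are methylene carbons, and each is bonded to both C5 and C8. Which edges of the ring go? C6-C8 breaks and C9-C5 breaks, and these two bonds share no atom. The other two, C6-C5 and C9-C8, each rise to a double bond. At the saddle point the reacting atoms form a ring of four atoms. What comes out? You get two open-chain molecules, the ketene `[CH2:6]=[C:5]=O` and the ketenimine `[CH2:9]=[C:8]=N`. C5 now bears two double bonds, one to oxygen and one to C6, and C8 bears two double bonds, one to nitrogen and one to C9, which leaves C6 and C9 as methylene ends. Geometries from B3LYP-D3(BJ)/def2-SVP; on them electronic energies in the gas phase, barriers from the minimum at the reactant end of the path. From B3LYP/def2-SVP to B3LYP-D3(BJ)/def2-SVP this step's barrier goes from 47.3 kcal/mol to 47.1 kcal/mol: by -0.2 kcal/mol. Its class, 67 steps computed alike, has a median of -0.5 kcal/mol for that change, with eight of ten from -1.0 kcal/mol to -0.1 kcal/mol: this step lies inside that span. In the median the class hardly moves, by -0.5 kcal/mol: what matters is the allowance; the barrier at B3LYP-D3(BJ)/def2-SVP of a next step computed alike is estimated by its barrier at B3LYP/def2-SVP with the class's median added, give or take 0.5 kcal/mol: of the steps counted, eight of ten or more bear that out. This step's own barriers, 47.3 kcal/mol at B3LYP/def2-SVP and 47.1 kcal/mol at B3LYP-D3(BJ)/def2-SVP, differ by 0.2 kcal/mol; the sum with the median, 46.8 kcal/mol, is 0.3 kcal/mol off, within the allowance; on this step the median added makes the miss larger, not smaller. This step is one of the 67 steps counted.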